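A: How high is the barrier for this molecule?

B: Start with the drawing. `[nH]1c(-c2ccc(Cl)cc2)cnc1[C@H:5](C)[C@@H:1]1[CH2:3][CH2:2][C@H:4]([c:6]2c3cc(ccc3ncc2)F)[CH2:7][CH2:8]1`

B: A neural network potential named OrbMol v2 gave the geometries and energies.

A: I see a saturated carbon ring, running C1-C8-C7-C4-C2-C3 and returning to C1. What moves?

B: The motion is a cyclohexane ring moving out of its chair.

A: Nothing in the drawing is made or broken, then, and both ends are drawn alike. What hangs on the ring?

B: Two groups, on opposite ring carbons, with a pair of methylene carbons along each side between them. C1 carries C5, a stereocentre with a methyl group and an imidazole ring, attached through the carbon between its two nitrogens. That imidazole carries a para-chlorophenyl group at its far side. C4 carries C6, an aromatic carbon of a fluorinated quinoline, which joins the ring directly.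

A: The drawing fixes the configuration at C1, C4 and C5, yet it leaves the ring's shape open. Which way do the two groups point at the start?

B: In the chair, C5 on C1 is equatorial and C6 on C4 is axial

A: Does that make this the better of the ring's two chairs?

B: A chair with an axial group need not be the lower of the ring's two chairs

A: What shape does the motion reach?

B: The two minima are a chair and a twist-boat

A: How far does the ring pucker along the way?

B: At the saddle point the ring's puckering amplitude comes to 0.57 Å; it is 0.55 Å in the chair and 0.79 Å in the twist-boat

A: What were the energies trained on?

B: The potential was fitted to ωB97M-V with def2-TZVPD.

A: And on what scale do you quote them?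

B: Counting starts at the first minimum, in gas-phase electronic energy. The ring makes a climb of 7.7 kcal/mol to the saddle point. The path was followed from one starting conformer.

A: Where does the step end?

B: The second minimum sits 1.7 kcal/mol above the first. From there the ring faces 6.0 kcal/mol for the reverse step.

A: Does the path carry on to the other chair?

B: The other chair lies beyond this step and was not computed.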